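`Fc1ccccc1[C:5]#[N+:3][S-:9].c1cc([C:7]#[CH:6])co1>>Fc1ccccc1-[c:5]1[n:3][s:9][cH:6][c:7]1-c1ccoc1`

`COC(=O)C[C:5]#[N+:3][S-:9].c1cc([C:7]#[CH:6])co1>>COC(=O)C[c:5]1[n:3][s:9][cH:6][c:7]1-c1ccoc1`

One class holds both reactions shown: taken from left to right as drawn, either one is a 1,3-dipolar cycloaddition of a nitrile sulfide to an alkyne.

The 2-fluorophenyl member and the (methoxycarbonyl)methyl member differ in one group, the group on C5. On the left-hand side of each reaction stand two molecules: a nitrile sulfide with the chain C5, N3, S9, and an alkyne whose C7 carries a furan ring and whose C6 carries a hydrogen. The nitrile sulfide is drawn with a C5-N3 triple bond, a positive charge on N3 and a negative charge on S9. On the right-hand side stands one uncharged molecule, with a five-membered ring of one nitrogen, one sulfur and three carbons. That ring runs C5, N3, S9, C6, C7, with C7 bonded to C5.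

Two bonds form in both reactions: C5-C7 and S9-C6. The triple bonds C5-N3 and C7-C6 are lost, and each of these atom pairs stays joined by a bond of the new ring.

In the 2-fluorophenyl member, C5 bears a benzene ring through one ring carbon, and the fluorine stands on the ring carbon next to that one. In the (methoxycarbonyl)methyl member, C5 bears a methylene carbon, which in turn bears the ester group, one atom away from C5. On each side of each reaction, the changed group is attached directly to C5, one of the atoms whose bonds change.

Two reaction energies within 1.0 kcal/mol of each other are too close to call; otherwise the more negative one is named as the lower; right-hand side less left-hand side, taken between the separate, relaxed molecules of the two sides: that is either member's reaction energy; structures are not part of the comparison: reactants and products are those of B3LYP-D3(BJ)/def2-SVP, and so are the harmonic frequencies; neither the level nor the medium changes: each number is a reaction energy at B3LYP-D3(BJ)/def2-SVP in the gas phase; zero-point correction means adding, for each molecule, the energy that its harmonic vibrations keep at absolute zero. In electronic energy, -77.9 kcal/mol is computed as the reaction energy of the 2-fluorophenyl member, -84.0 kcal/mol as that of the (methoxycarbonyl)methyl member; the two differ by 6.1 kcal/mol, with the (methoxycarbonyl)methyl member the lower. In the zero-point-corrected energy the reaction energy of the 2-fluorophenyl member is -74.1 kcal/mol and that of the (methoxycarbonyl)methyl member -79.4 kcal/mol: a difference of 5.3 kcal/mol, and the (methoxycarbonyl)methyl member lies lower. On paper, the (methoxycarbonyl)methyl member's reaction forwards and the 2-fluorophenyl member's backwards add up to an exchange, whose energy is the (methoxycarbonyl)methyl member's reaction energy less the 2-fluorophenyl member's. As the kind of energy changes, the 2-fluorophenyl member's reaction energy shifts by +3.8 kcal/mol, the (methoxycarbonyl)methyl member's by +4.6 kcal/mol: the difference goes from -6.1 kcal/mol to -5.3 kcal/mol, a change of 0.8 kcal/mol. Within the class (434 counted pairs from 325 reactions), a pair's difference changes by a median of 0.1 kcal/mol, against 4.1 kcal/mol for a reaction energy alone, both as sizes; in eight pairs out of ten the change is 0.3 kcal/mol or less; ranking is possible in electronic energy for 229 pairs: in the zero-point-corrected energy the ranking comes out the same in 218, opposite in none, too close to call in 11; this pair was itself counted for the class. On a further pair from this class, the difference in the zero-point-corrected energy can be put equal to the one in electronic energy, a rule that is off by 0.3 kcal/mol or less eight times out of ten; of the 229 ranked pairs the ranking survives in 218; for a single reaction energy the median shift is 4.1 kcal/mol: at least twice a difference's 0.1 kcal/mol; the accuracy of the harmonic treatment is not what these counts test. In this pair the difference changes by 0.8 kcal/mol, outside the rule's 0.3 kcal/mol; and the (methoxycarbonyl)methyl member keeps the lower reaction energy from electronic energy to the zero-point-corrected energy.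

How often such an estimate holds was counted on some computed cases of the class; for further cases it may hold less often.

On the same geometries the more reliable ωB97M-V/def2-TZVP gives electronic reaction energies of -86.2 kcal/mol for the 2-fluorophenyl member and -89.5 kcal/mol for the (methoxycarbonyl)methyl member.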